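Take nothing on trust, and begin with what is drawn: `CC[N+:1](=[CH2:2])[O-:5].C1CC[C:8](=[S:6])C1>>CC[N:1]1[CH2:2][S:6][C:8]2(CCCC2)[O:5]1`. On the left, N1 carries an ethyl group and a formal positive charge. It has two further neighbours: C2, a methylene end joined to N1 by a double bond, and O5, joined to N1 by a single bond and carrying a formal negative charge. Two hydrogens sit on C2. On the right stands a ring of five carbons. One of its members is C8, and S6 is joined to C8 by a double bond. The two ring neighbours of C8 are methylene groups. As drawn, from left to right, this step is a 1,3-dipolar cycloaddition of a nitrone to a thiocarbonyl group.

The drawing demands two new bonds, C2-S6 and O5-C8. C2-N1 drops to a single bond, and S6-C8 drops to a single bond. The product holds a new ring of five members, which shares one atom with the carbocycle. In the product, C2 stands between N1 and S6, and C8 carries both S6 and O5.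

Heights and distances lie beyond any drawing, and for those the calculation must speak. The level is B3LYP-D3(BJ)/def2-SVP in the gas phase and the energies are given in electronic energy, unless something else is named; a barrier is counted from the complex of the two partners. By bond order is meant the Wiberg bond order in the IAO basis.

Start with the atoms that have to meet, C2 with S6 and O5 with C8. How far apart do they stand on the way up? 49% into the stretch of the path in which the bonds change, the electronic energy at B3LYP-D3(BJ)/def2-SVP in the gas phase stands at 6.2 kcal/mol above the complex of the two partners; C2-S6 is 2.43 Å long (bond order 0.37), O5-C8 is 2.07 Å long (0.36). Where, then, is the top of the climb? The transition state comes at 53% of the stretch of the path in which the bonds change. How high is that top? The calculation finds a 6.3 kcal/mol barrier in electronic energy above the complex of the two partners at B3LYP-D3(BJ)/def2-SVP in the gas phase. Beside it stands an 8.4 kcal/mol barrier in electronic energy above the complex of the two partners at ωB97M-V/def2-TZVP//B3LYP-D3(BJ)/def2-SVP in the gas phase.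

Is O5-C8 ahead of C2-S6 at that top, or the reverse? At the transition state, O5-C8 and C2-S6 are about equally far along. And how far have the two come, measured by bond order? The two forming bonds have made 42% of their change in bond order at the transition state, on average: by that measure (under 40% early, over 60% late) it is central; where it lies on the way, in per cent of the stretch, is another measure. Is that equality an accident of one point, or do C2-S6 and O5-C8 change together along the path? Along the path C2-S6 and O5-C8 change together. At which point does each of them pass the middle of its change? C2-S6 reaches half of its change at 59% of the stretch of the path in which the bonds change, and O5-C8 reaches half of its change at 60% of that stretch.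

And beyond the top, how long are C2-S6 and O5-C8? 96% into the stretch of the path in which the bonds change, the electronic energy at B3LYP-D3(BJ)/def2-SVP in the gas phase stands at 6.9 kcal/mol below the complex of the two partners; C2-S6 is 1.98 Å long (bond order 0.85), O5-C8 is 1.53 Å long (0.85). The point at 96% of that stretch is not the path's end: its energy stands 4.0 kcal/mol above the minimum at the product end of the path. The step as drawn comes out with a reaction energy of -10.9 kcal/mol in electronic energy between the minima at the two ends of the path at B3LYP-D3(BJ)/def2-SVP in the gas phase.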